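The question asks what the step `CN(C)C(=O)C[C:6](C)([CH3:1])[N+:4](=[O:9])[O-:2]>>CN(C)C(=O)C[C:6](C)=[CH2:1].[N:4](=[O:9])[OH:2]` changes at its reacting atoms and what two calculations on the same geometries give for its barrier within its class. As drawn, from left to right, this step is a five-centre loss of nitrous acid from a nitroalkane. In `CN(C)C(=O)C[C:6](C)([CH3:1])[N+:4](=[O:9])[O-:2]`, C6 is a quaternary carbon: it carries the nitro group through N4, the methyl group C1, another methyl group, and a methylene group that joins it to the carbonyl carbon of the dimethylamide group. N4 bears a formal positive charge, and its two oxygens differ as drawn: O9 is double-bonded to N4, while O2 is single-bonded and bears the formal negative charge. H1 is one of the three hydrogens on C1, and O2 is the atom that takes it. The H1-C1 bond breaks, the H1-O2 bond forms and the C6-N4 bond breaks. In `[CH2:1]=[C:6](C)CC(=O)N(C)C` the C1-C6 bond rises to a double bond, with C1 a methylene end and C6 bearing the methyl group and the methylene group of the amide chain. In `[O:9]=[N:4][OH:2]` N4 bears O9 and the hydroxyl oxygen O2, and the formal charges are gone. The geometries come from B3LYP-D3(BJ)/def2-SVP; the barriers, electronic energies in the gas phase, count from the reactant at its lowest located minimum. Between B3LYP-D3(BJ)/def2-SVP and B3LYP-D3(BJ)/def2-TZVP this step's barrier moves by -1.9 kcal/mol: from 41.9 kcal/mol to 40.0 kcal/mol. In its class the 94 steps computed alike have a median move of -1.6 kcal/mol; eight of ten moves range from -2.5 kcal/mol to -0.7 kcal/mol: this step lies inside that span. For a next step computed alike, put the B3LYP-D3(BJ)/def2-TZVP barrier at the B3LYP-D3(BJ)/def2-SVP barrier plus the class's median, allowance 0.9 kcal/mol: it held in eight of ten or more of these steps. Left as they are, this step's two barriers are 1.9 kcal/mol apart; after the median is added the sum, 40.3 kcal/mol, stands 0.3 kcal/mol away, within the allowance. The 94 steps counted do not include this step.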